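Which bonds have to change when this amine borane meets formaldehyde, and how far have they come at the saddle point?

Let us start with the bonds, and with the reaction as drawn: `CC(C)(C)[NH2+:1][BH3-:3].[CH2:6]=[O:9]>>CC(C)(C)[NH:1][BH2:3].[CH3:6][OH:9]`. H1-O9 and H3-C6 have to be made, and H1-N1 and B3-H3 have to be broken. The step drawn here, read from left to right, is a transfer of two hydrogens from an amine borane to a carbonyl group.

Now take each molecule in turn, and keep the labels in view. The amine borane is `CC(C)(C)[NH2+:1][BH3-:3]`, written with a formal plus charge on N1 and a formal minus charge on B3. N1 is bonded to B3 and also carries a tert-butyl group, H1 and a second hydrogen that has no label. The tert-butyl group is a central carbon with three methyl groups on it, and that central carbon is the atom bonded to N1. None of the bonds named above lies inside this group. B3 carries three hydrogens, and H3 is one of them; the other two have no label.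

The second molecule is formaldehyde, `[CH2:6]=[O:9]`. C6 is double-bonded to O9 and carries two unnamed hydrogens. No carbon group sits on C6, and O9 has C6 as its one neighbour.

Now follow the two named hydrogens through the drawing. H1 starts on N1 and ends on O9. H3 starts on B3 and ends on C6. Both moves are drawn in the same step, and each atom of the carbonyl group receives one hydrogen: the oxygen takes the one from nitrogen, and the carbon takes the one from boron. C6-O9 drops to a single bond. The result is methanol, `[CH3:6][OH:9]`, in which C6 carries three hydrogens and O9 carries the former H1.

The other product is `CC(C)(C)[NH:1][BH2:3]`. N1 keeps the tert-butyl group and its unnamed hydrogen, B3 keeps its two unnamed hydrogens, and N1 and B3 are joined on both sides of the arrow. The formal charges of the amine borane are absent from this product as drawn.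

At B3LYP-D3(BJ)/def2-SVP in the gas phase: electronic energies, counted from the complex of the two partners; a bond's progress is the share made of its change in Wiberg bond order between the path's two ends. The step has a barrier of 5.6 kcal/mol and a reaction energy of -21.4 kcal/mol. The saddle point in numbers: H1-O9 1.40 Å (bond order 0.26), H3-C6 1.38 Å (bond order 0.44), H1-N1 1.13 Å (bond order 0.62) and B3-H3 1.38 Å (bond order 0.51). At the saddle point the four forming and breaking bonds have come 37% of their way on the mean; its class, 235 steps computed alike, has a median of 38%, with eight of ten from 34% to 40%: this step lies inside that span. Cut in two at their median reaction energy, -17.5 kcal/mol, these steps part so: the more downhill half has its saddle points at a median of 36%, the other half at 39%: in this class the bonds have come less far at the saddle points of the more downhill steps; this step is of the more downhill half. Three classes computed alike, in the order of their median reaction energies, each with that median and with the median of how far the bonds have come at its saddle points: a 1,5-electrocyclisation of a C-vinyl nitrile ylide, 73 steps: -42.9 kcal/mol, 25%; this step's class, 235 steps: -17.5 kcal/mol, 38%; a retro-hetero-Diels-Alder loss of sulfur dioxide from a sultine to a diene, 276 steps: +7.3 kcal/mol, 55%. A next step of this step's class has 4 points to allow for around the class's median: eight of ten or more of its steps keep within that; less far the more downhill that next step is.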